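Start with the drawn structures. Partner A is `CC(=O)[C:1]#[N+:5][O-:6]`, which bears C1, N5 and O6, and partner B is `[CH2:8]=[CH:9]C(=O)NC`, which bears C8 and C9. In partner A an acetyl group sits on C1, and C1 is tied to N5 by a triple bond, with O6 carrying the formal negative charge and N5 the positive one. In partner B the N-methyl amide group hangs on C9, while C8 is a plain methylene end.

The product is a five-membered ring with the acetyl group and the amide group on neighbouring carbons. To get there, C1-C9 forms and O6-C8 forms. The bond C1-N5 drops to a double bond, and C9-C8 drops to a single bond.

What would one expect from the drawing alone? The forecaster reasoned that the acetyl group should make the three-atom partner hungry for electrons. It thought the amide on the alkene would pull only weakly, so that the electronic push between the two should be limited in either direction. The forecaster concluded that the barrier should be an ordinary one for ring closures of this kind. The forecaster also assumed that the carbon-carbon bond would run ahead of the carbon-oxygen bond. It pictured the carbon-oxygen contact as the weaker one, which should still be the longer of the two gaps at the saddle point.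

Now the saddle point itself, where the reacting atoms form a ring of five atoms. The optimised structure has 2.20 Å for C1-C9 and 2.28 Å for O6-C8 at the transition state. For the carbon-carbon gap, the forecast of 2.25 Å for C1-C9 is 0.05 Å longer than the calculated value and counts as a hit. The forecast of 2.55 Å for O6-C8 is 0.27 Å longer than the calculated value.

How far has each new bond come? A word on definitions: charges are IAO charges and bond orders are Wiberg bond orders in the IAO basis, at B3LYP-D3(BJ)/def2-SVP. By that count C1-C9 stands at 31% of its change in bond order at the transition state, and O6-C8 stands at 26% of its change in bond order. On the question of which bond is in front, the blind forecast that C1-C9 would be further along than O6-C8 at the transition state stays open: the calculation does not settle it. As for the place of the saddle point between the two ends, the transition state is early.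

What does it cost to bend each molecule into shape? The convention comes in here: barriers are counted from the separated molecules; unless something else is named they are given in electronic energy, in the gas phase, at ωB97M-V/def2-TZVP//B3LYP-D3(BJ)/def2-SVP. In the calculation, the electronic distortion energy of partner A at B3LYP-D3(BJ)/def2-SVP in the gas phase, 19.0 kcal/mol, is larger than that of partner B, 5.8 kcal/mol. The contact between them pays back an electronic interaction energy of -19.9 kcal/mol between the two distorted partners at the transition state at B3LYP-D3(BJ)/def2-SVP in the gas phase.

That leaves the height of the climb. The calculation finds a barrier in electronic energy above the separated molecules at ωB97M-V/def2-TZVP//B3LYP-D3(BJ)/def2-SVP in the gas phase that comes to 10.0 kcal/mol. Against that figure, the blind forecast of 13.0 kcal/mol for the barrier in electronic energy above the separated molecules at ωB97M-V/def2-TZVP//B3LYP-D3(BJ)/def2-SVP in the gas phase lies 3.0 kcal/mol over the calculated value. The step ends at the ring with a reaction energy of -56.0 kcal/mol in electronic energy between the separate, relaxed molecules of the two sides at ωB97M-V/def2-TZVP//B3LYP-D3(BJ)/def2-SVP in the gas phase.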